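`C[CH:4](C)[C@H:2](N)[CH:9]=O`

An amino group and a formyl group sit on one carbon, C2, and two methyl groups on its neighbour, C4, in `C[CH:4](C)[C@H:2](N)[CH:9]=O>>C[C:4](C)=[CH:2]N.O=[CH2:9]`. The left side is a single molecule, the amino aldehyde `C[CH:4](C)[C@H:2](N)[CH:9]=O`, with C2 drawn as a stereocentre that also bears one hydrogen. C4 bears one hydrogen as well, H4. A carbon-hydrogen bond forms, a carbon-carbon bond breaks, a carbon-hydrogen bond breaks and a carbon-carbon single bond becomes a double bond: this step and the other members of its class, steps that start from one molecule, taken from two public data sets and computed anew, share this pattern of bonds. In the steps of one class the same bonds change and the same ones share an atom; the members have at most 10 non-hydrogen atoms.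

Which atoms carry these four changes? The hydrogen in question is H4, the single hydrogen on C4. The carbon that receives it is C9, the formyl carbon, which as drawn has a double bond to oxygen and a hydrogen of its own. The carbon-carbon bond that is lost links this formyl carbon to C2.

What happens at these atoms? C4-H4 breaks and C9-H4 forms. In the same step C2-C9 breaks and C2-C4 rises to a double bond. At the saddle point, C2, C4, H4 and C9 make up a ring of four atoms.

What stands on the right? One molecule has become two. In the enamine `C[C:4](C)=[CH:2]N`, C2 now bears just the amino group and a hydrogen beside its double bond, and C4 has no hydrogen left, only the two methyl groups. The other product is formaldehyde, `[CH2:9]=O`, in which C9 now bears the former H4 as its second hydrogen.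

Measured from the minimum at the reactant end of the path, the two barriers share one level, B3LYP-D3(BJ)/def2-SVP, which also gave geometries and harmonic frequencies; the gas counts as ideal, 1 atm, 298.15 K; in this class one molecule passes through the saddle point. A Gibbs free energy of activation adds to the electronic barrier the changes in zero-point energy, thermal enthalpy and, times minus the temperature, entropy. This step has an electronic barrier of 64.5 kcal/mol; in free energy it stands at 62.0 kcal/mol: a correction of -2.5 kcal/mol. 270 of this class's steps give a median correction of -3.1 kcal/mol; their middle four fifths span -6.1 kcal/mol to -2.0 kcal/mol; the step told here lies inside that range. For a further step of the class: its electronic barrier less 3.1 kcal/mol, margin 3.0 kcal/mol: enough in at least four of five counted steps. 64.5 kcal/mol less 3.1 kcal/mol leaves 61.4 kcal/mol; computed: 62.0 kcal/mol; the gap, 0.6 kcal/mol, lies inside the margin.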